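`CC(=O)[NH:5]/[CH:8]=[C:3](/C)C#N`

The bond to be made is N5-C3, in this reaction: `CC(=O)[NH:5]/[CH:8]=[C:3](/C)C#N>>CC(=O)[N@H+:5]1[CH-:8][C@@:3]1(C)C#N`. Sorted by what happens to the bonds, this step stands with steps that start from one molecule, from a public data set, recomputed alike, in which likewise a carbon-nitrogen bond forms and a carbon-carbon double bond becomes a single bond. The class takes in which changing bonds share an atom and leaves out all else in a structure; in size the members go up to 10 non-hydrogen atoms. The reactant is a small open-chain molecule with no formal charges. N5 carries an acetyl group, one hydrogen and C8. C8 carries one hydrogen of its own and is double-bonded to C3, and C3 carries a methyl group and a cyano group. That puts N5 and C3 at the two ends of a three-atom stretch, with C8 in the middle. To make the new bond, the nitrogen has to reach across to the other alkene carbon. C3-C8 drops to a single bond. At the saddle point the reacting atoms form a ring of three atoms. What is new in the drawn product is a three-membered ring of N5, C3 and C8. In it N5 bears a formal positive charge, C8 bears a formal negative charge, and C3 bears no formal charge. The two charges stand on neighbouring ring atoms, and the molecule as a whole is neutral. Both barriers are electronic energies in the gas phase, counted from the minimum at the reactant end of the path, on geometries from B3LYP-D3(BJ)/def2-SVP. 91.0 kcal/mol at B3LYP-D3(BJ)/def2-SVP, 89.1 kcal/mol at ωB97M-V/def2-TZVP: this step's barrier moves by -1.9 kcal/mol between the two. Over 96 steps of the class, computed alike, that change has a median of -0.5 kcal/mol; its middle eight tenths run from -3.4 kcal/mol to +2.8 kcal/mol: this step lies inside that span. The class's median move is small, -0.5 kcal/mol, so it is the allowance that counts; what carries over to a next step computed alike is the barrier at B3LYP-D3(BJ)/def2-SVP plus the class's median, with an allowance of 3.3 kcal/mol, as an estimate of the barrier at ωB97M-V/def2-TZVP: eight of ten or more of the counted steps lay inside. Left as it stands, this step's 91.0 kcal/mol at B3LYP-D3(BJ)/def2-SVP lies 1.9 kcal/mol from its barrier at ωB97M-V/def2-TZVP; once the median is added the distance is 1.4 kcal/mol (the sum: 90.5 kcal/mol): within the allowance. This step is itself among the 96 steps counted.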